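I start with the drawing: `[BH3-:7][NH3+:1].COc1ccc(/[N:5]=[CH:4]/C)cc1>>[BH2:7][NH2:1].COc1ccc([NH:5][CH2:4]C)cc1`. On the left stands a molecule of boron, nitrogen and hydrogen alone, with a formal minus on B7 and a formal plus on N1. H1 is bonded to N1. H7 is bonded to B7. The partner has a double bond between C4 and N5. C4 carries a methyl group and one hydrogen. N5 carries a benzene ring, and that ring bears a methoxy group opposite N5. Two bonds must form: H1-N5 and H7-C4. Two must break: H1-N1 and B7-H7. C4-N5 drops to a single bond.

The step drawn here, read from left to right, is a transfer of two hydrogens from an amine borane to an imine.

I have three questions now. How high is the saddle point? In which kind of energy do I quote it? From which zero do I count it? I fix the convention now. Unless something else is named, an energy here is an electronic energy at ωB97M-V/def2-TZVP on geometries from B3LYP-D3(BJ)/def2-SVP in the gas phase, and a barrier is counted from the separated molecules. The calculation finds a 10.5 kcal/mol barrier in electronic energy above the separated molecules at ωB97M-V/def2-TZVP//B3LYP-D3(BJ)/def2-SVP in the gas phase. That is my reference number.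

I go through the kinds of energy in turn. Zero-point energy is the energy of vibration that a molecule keeps even at absolute zero. With that term, I write a 9.4 kcal/mol barrier in electronic energy with zero-point energy above the separated molecules at ωB97M-V/def2-TZVP//B3LYP-D3(BJ)/def2-SVP in the gas phase. Next I have an 8.4 kcal/mol barrier in enthalpy above the separated molecules at ωB97M-V/def2-TZVP//B3LYP-D3(BJ)/def2-SVP in the gas phase. The same saddle point stands at a 20.9 kcal/mol barrier in free energy (harmonic, 1 atm) above the separated molecules at ωB97M-V/def2-TZVP//B3LYP-D3(BJ)/def2-SVP in the gas phase. I change the treatment of the low modes. That step yields a 21.5 kcal/mol barrier in free energy (low modes after Grimme, 1 atm) above the separated molecules at ωB97M-V/def2-TZVP//B3LYP-D3(BJ)/def2-SVP in the gas phase. I change the standard state as well. The harmonic treatment now yields a 19.0 kcal/mol barrier in free energy (harmonic, 1 M) above the separated molecules at ωB97M-V/def2-TZVP//B3LYP-D3(BJ)/def2-SVP in the gas phase. The Grimme treatment yields a 19.6 kcal/mol barrier in free energy (low modes after Grimme, 1 M) above the separated molecules at ωB97M-V/def2-TZVP//B3LYP-D3(BJ)/def2-SVP in the gas phase.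

Now the zero. The two partners can form a complex, and I can count from there. From that point I write a 21.1 kcal/mol barrier in electronic energy above the complex of the two partners at ωB97M-V/def2-TZVP//B3LYP-D3(BJ)/def2-SVP in the gas phase. In free energy I write a 21.0 kcal/mol barrier in free energy (harmonic, 1 atm) above the complex of the two partners at ωB97M-V/def2-TZVP//B3LYP-D3(BJ)/def2-SVP in the gas phase. How far apart do the two zeros lie? Counted from the complex of the two partners the barrier in electronic energy at B3LYP-D3(BJ)/def2-SVP in the gas phase is 13.2 kcal/mol higher than counted from the separated molecules. Keep basis-set superposition in mind: with a double-zeta basis, partners that sit close use each other's basis functions, so the complex and the saddle point both come out a few kcal/mol too low relative to the separated molecules.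

Where does the step lead? The path has a reaction energy of -22.7 kcal/mol in electronic energy between the minima at the two ends of the path at B3LYP-D3(BJ)/def2-SVP in the gas phase. The step ends with a reaction energy of -23.6 kcal/mol in electronic energy between the minima at the two ends of the path at ωB97M-V/def2-TZVP//B3LYP-D3(BJ)/def2-SVP in the gas phase.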